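Stand with me at the reactant end of the path, where every bond is still as the left side of this reaction draws it: `C/[N:7]=[N+:2](\C)[N-:4]C(=O)C(F)(F)F.CC(=O)O[CH:3]=[CH2:6]>>CC(=O)O[C@H:3]1[N:4](C(=O)C(F)(F)F)[N:2](C)[N:7](C)[CH2:6]1`.

The step drawn here, read from left to right, is a 1,3-dipolar cycloaddition of an azimine to an alkene.

What do you have in front of you? Walk along the three nitrogens of the azimine from one end to the other. N7 carries a methyl group and is double-bonded to N2. N2 carries a second methyl group and the formal positive charge. N4 is joined to N2 by a single bond, carries the formal negative charge and bears a trifluoroacetyl group: a carbonyl carbon sits on N4, and a trifluoromethyl group sits on that carbonyl carbon. The two ends of the chain therefore differ as drawn, with a methyl group on N7 and an acyl group on N4.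

And the other molecule? It is vinyl acetate, and its double bond joins C6 and C3. C6 is a bare methylene end, with two hydrogens on it. C3 carries one hydrogen and the ester oxygen, and the acetyl group stands on that oxygen. An oxygen thus sits directly on one of the two alkene carbons.

Now, which atom meets which on the way to the right side? Read the labels. The new bond N7-C6 forms, joining the methyl-bearing end of the chain to the methylene end of the alkene. The new bond N4-C3 forms, joining the acylated nitrogen to the carbon that bears the oxygen. N7-N2 drops to a single bond, and C6-C3 drops to a single bond. Each of these two pairs of atoms stays linked. The formal charges on N2 and N4 are gone from the drawn product.

What comes out? The product, `CC(=O)O[C@@H:3]1[CH2:6][N:7](C)[N:2](C)[N:4]1C(=O)C(F)(F)F`, is a five-membered ring of three nitrogens and two carbons. Go round it and you pass C3, N4, N2, N7 and C6, and then you are back at C3. Each nitrogen keeps its group: a methyl group on N2, a methyl group on N7, the trifluoroacetyl group on N4. C3 now has four different neighbours: its hydrogen, the ester oxygen, N4 and C6.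

Energies are electronic, at B3LYP-D3(BJ)/def2-SVP in the gas phase, counted from the complex of the two partners; how far a bond has come means the share made of its change in Wiberg bond order between the path's two ends.

The step has a barrier of 19.0 kcal/mol and a reaction energy of -20.9 kcal/mol.

At the saddle point N7-C6 measures 1.98 Å (bond order 0.48) and N4-C3 measures 2.22 Å (bond order 0.29).

There the two forming bonds have come 39% of their way on the mean; in its class, 45 steps computed alike, the median is 39% and eight of ten lie between 35% and 41%: this step lies inside that span.

Halved at the median of their reaction energies, -26.9 kcal/mol, these steps show a median of 38% at the saddle points of the more downhill half and of 40% in the other half: in this class the bonds have come less far at the saddle points of the more downhill steps; this step is of the less downhill half.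

Its class beside two others computed alike, in the order of their median reaction energies; each gives that median and the median of how far the bonds have come at the saddle points: an addition of a singlet carbene to an alkyne (a cyclopropene forms), 45 steps: -66.8 kcal/mol, 26%; this step's class, 45 steps: -26.9 kcal/mol, 39%; an azide-tetrazole ring closure, 382 steps: +0.9 kcal/mol, 36%.

A next step of this step's class has 4 points to allow for around the class's median: eight of ten or more of its steps keep within that; less far the more downhill that next step is. At the more reliable ωB97M-V/def2-TZVP the median reaction energy for the azide-tetrazole ring closure would be about -5 kcal/mol in place of +0.9 kcal/mol, so over half of the steps counted for it are downhill, not uphill.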